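Let us start with what is drawn. One partner is `Br[c:4]1[cH:8][cH:3][cH:9]o1`, a five-membered ring with one oxygen, and it carries a bromine on C4, while C9, C3 and C8 bear hydrogens only. The other partner is `[CH2:2]=[C:6](Br)C(=O)OC`: C6 holds a bromine and the methyl ester group, and C2 is a plain methylene end. C4-C2 forms and C9-C6 forms, so a new ring closes and the oxygen ends up as a bridge in `COC(=O)[C@@:6]1(Br)[CH2:2][C@@:4]2(Br)[CH:8]=[CH:3][C@@H:9]1O2`. The drawn product also has C8-C3 as a double bond, while C2-C6, C4-C8 and C3-C9 have become single bonds, and both C4 and C6 now carry four non-hydrogen neighbours.

What would one say about the energies before any number? The forecaster reasoned that the oxygen ring is a reluctant four-atom partner that has to give up its conjugation. It expected the two bromine-bearing carbons to slow the approach on their way to quaternary centres. The forecaster thought that the two new single bonds would repay the lost conjugation only in part, so that the release of energy should be limited.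

Now we need a convention: energies are given in electronic energy at ωB97M-V/def2-TZVP//B3LYP-D3(BJ)/def2-SVP in the gas phase, unless something else is named, and a barrier is counted from the separated molecules. For the saddle point, endo with six reacting atoms in a ring and with the ester carbonyl group s-cis to the C2-C6 double bond, we write on the board a barrier in electronic energy above the separated molecules at ωB97M-V/def2-TZVP//B3LYP-D3(BJ)/def2-SVP in the gas phase that comes to 17.6 kcal/mol. On that height, the blind forecast of 22.0 kcal/mol for the barrier in electronic energy above the separated molecules at ωB97M-V/def2-TZVP//B3LYP-D3(BJ)/def2-SVP in the gas phase was 4.4 kcal/mol too high. For the product side we note a reaction energy of -18.5 kcal/mol in electronic energy between the separate, relaxed molecules of the two sides at ωB97M-V/def2-TZVP//B3LYP-D3(BJ)/def2-SVP in the gas phase. The blind forecast of -14.0 kcal/mol for the reaction energy in electronic energy between the separate, relaxed molecules of the two sides at ωB97M-V/def2-TZVP//B3LYP-D3(BJ)/def2-SVP in the gas phase was 4.5 kcal/mol too high.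

Next we walk through the kinds of energy. With the vibrations at rest added, going from electronic energy to electronic energy with zero-point energy at B3LYP-D3(BJ)/def2-SVP in the gas phase moves the barrier, counted from the separated molecules, by 0.9 kcal/mol, which counts as about the same. The enthalpy of activation is the difference in heat content between the saddle point and the starting molecules, thermal energy included. For this step going from electronic energy to enthalpy at B3LYP-D3(BJ)/def2-SVP in the gas phase moves the barrier, counted from the separated molecules, by 0.5 kcal/mol, which counts as about the same. Then comes the free energy, where going from electronic energy to free energy (harmonic, 1 atm) at B3LYP-D3(BJ)/def2-SVP in the gas phase raises the barrier, counted from the separated molecules, by 14.6 kcal/mol. Treating the low modes separately, we obtain a barrier in free energy (low modes after Grimme, 1 atm) above the separated molecules at ωB97M-V/def2-TZVP//B3LYP-D3(BJ)/def2-SVP in the gas phase that comes to 32.8 kcal/mol. Changing the standard state leaves us with a barrier in free energy (low modes after Grimme, 1 M) above the separated molecules at ωB97M-V/def2-TZVP//B3LYP-D3(BJ)/def2-SVP in the gas phase that comes to 30.9 kcal/mol.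

Then the levels: with the saddle point and the minima on both sides kept as optimised at B3LYP-D3(BJ)/def2-SVP, the barrier in electronic energy above the separated molecules in the gas phase comes to 13.5 kcal/mol at B3LYP-D3(BJ)/def2-SVP, 23.1 kcal/mol at B3LYP/6-31G(d), 17.2 kcal/mol at B3LYP-D3(BJ)/def2-TZVP, 10.5 kcal/mol at PBE0-D3(BJ)/def2-SVP and 17.6 kcal/mol at ωB97M-V/def2-TZVP. Finally the media. For acetonitrile, going from the gas phase to the SMD (solvation model based on density) continuum model of acetonitrile at B3LYP-D3(BJ)/def2-SVP, in electronic energy, moves the barrier, counted from the separated molecules, by 0.9 kcal/mol, which counts as about the same. For toluene, going from the gas phase to the SMD (solvation model based on density) continuum model of toluene at B3LYP-D3(BJ)/def2-SVP, in electronic energy, moves the barrier, counted from the separated molecules, by 0.2 kcal/mol, which counts as about the same.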